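Let us put the step on the board: `CC(C)O[C:4]1=[C:7](C)[C@H:8]2CC[C@@H:1]1[C:2]2=[O:5]>>CC(C)O[C:4]1=[CH:1]CC[CH:8]=[C:7]1C.[C-:2]#[O+:5]`. We start with the neighbours. C2 is the carbonyl carbon, with O5 as its oxygen, and it forms a one-atom bridge between C1 and C8 of a six-membered ring. C1 stands next to C4, which bears the isopropoxy group. C8 stands next to C7, which bears the methyl group. C4 and C7 share the ring double bond, and two methylene groups link C8 to C1 on the far side.

As drawn, from left to right, this step is a cheletropic loss of carbon monoxide from a cyclic ketone to a diene.

Reading the two sides against each other, we see that C1-C2 and C8-C2 both break. In the ring, C1-C4 rises to a double bond, C7-C8 rises to a double bond, and C4-C7 drops to a single bond; in the departing carbon monoxide, C2-O5 rises to a triple bond. Now the open questions. Do the two bonds to C2 go at once, or does one go first? How stretched are they at the saddle point? Where does that point lie between the two ends of the path? How high is the climb?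

Take the lengths. We begin from a C1-C2 distance of 1.54 Å at the reactant end of the path and a C8-C2 distance of 1.54 Å. The calculation then has C1-C2 at 2.03 Å and C8-C2 at 2.09 Å at the transition state.

How far has each bond come? For this question, the bond orders are of Wiberg's kind, in the IAO basis and the charges are IAO charges, at B3LYP-D3(BJ)/def2-SVP. The bond order of C1-C2 at the transition state, 0.44, and that of C8-C2, 0.41, are about the same. C1-C2 stands at 52% of its change in bond order at the transition state, and C8-C2 stands at 56% of its change in bond order. At the transition state, C8-C2 and C1-C2 are about equally far along.

And over the whole path? The path runs in one stage, and along the path C8-C2 and C1-C2 change together. Where does the saddle point lie? The transition state is central.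

What of the departing carbon itself? The calculation assigns a charge of 0.40 e on C2 at the reactant end of the path and a charge of 0.17 e on C2 at the transition state.

Now the height. For the energies, the setting, unless another is named: electronic energy, PBE0-D3(BJ)/def2-TZVP//B3LYP-D3(BJ)/def2-SVP, the gas phase, with a barrier measured from the reactant at its lowest located minimum. The climb comes out as a 38.6 kcal/mol barrier at PBE0-D3(BJ)/def2-TZVP//B3LYP-D3(BJ)/def2-SVP in the gas phase, in electronic energy, above the reactant at its lowest located minimum. The step closes with a reaction energy of 16.5 kcal/mol at PBE0-D3(BJ)/def2-TZVP//B3LYP-D3(BJ)/def2-SVP in the gas phase, in electronic energy, between the separate, relaxed molecules of the two sides. PBE0-D3(BJ)/def2-TZVP puts this step's reaction energy too high: on the same geometries ωB97M-V/def2-TZVP gives +6.9 kcal/mol.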